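The forecaster could see the two drawn molecules, the bonds that change, the endo, s-cis shape asked about, and the kind of energy wanted. It could see no length, no bond order and no energy. The reaction as drawn is `FC(F)(F)/[CH:1]=[CH:7]/[CH:3]=[CH2:2].O=C/[CH:9]=[CH:5]/Cl>>O=C[C@@H:9]1[C@H:1](C(F)(F)F)[CH:7]=[CH:3][CH2:2][C@H:5]1Cl`. To fix the names, partner A is `[CH2:2]=[CH:3]/[CH:7]=[CH:1]/C(F)(F)F`, which bears C1, C2, C3 and C7, and partner B is `O=C/[CH:9]=[CH:5]/Cl`, which bears C5 and C9. C1 carries the trifluoromethyl group and C2 is the plain methylene end of the same chain. In the other molecule C5 carries the chlorine and C9 carries the aldehyde group. C2-C5 forms and C1-C9 forms, so a cyclohexene ring closes. In the drawn product C3-C7 rises to a double bond, while C2-C3 drops to a single bond, C7-C1 drops to a single bond and C5-C9 drops to a single bond.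

For the barrier, the forecaster reasoned that the trifluoromethyl group would pull electron density out of its chain and make it a poorer giver of electrons. The forecaster thought that the chlorine would get in the way at the very carbon that has to bond. The aldehyde group was expected to help by pulling the accepting orbital down. On balance the forecaster expected a climb above that of an unsubstituted pair of this kind.

For the two new bonds, the forecaster argued that the carbon bearing the aldehyde group should be the slower one to bond, and that it would also have to meet the end with the trifluoromethyl group. The bond at that carbon was therefore expected to be the long one. The forecaster reasoned that the chlorine-bearing carbon would carry the larger share of the accepting orbital, so its bond to the methylene end should be the tighter one. Seeing both gaps as still wide and the chain as only partly reshaped, the forecaster would call the saddle point central.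

Now to the optimised saddle point, where the reacting atoms form a ring of six. At the methylene end, the geometry has C2-C5 at 2.08 Å at the transition state. On this distance, the forecast of 2.15 Å for C2-C5 was 0.07 Å too long, which counts as a hit. The bond at the trifluoromethyl end comes next, and the structure shows C1-C9 at 2.44 Å. The forecast of 2.45 Å for C1-C9 was 0.01 Å too long, which counts as a hit. For scale, the finished ring has C2-C5 at 1.53 Å at the product end of the path and C1-C9 at 1.55 Å.

Distances alone do not say how much bonding is already there. As a convention for what comes next, bond orders are Wiberg bond orders in the IAO basis and charges are IAO charges, at B3LYP-D3(BJ)/def2-SVP. The analysis assigns a C2-C5 bond order of 0.46 at the transition state and a C1-C9 bond order of 0.25. Counted as progress, C2-C5 has made 45% of its change in bond order, and C1-C9 has made 25% of its change in bond order. Over the pair, on average the two forming bonds stand at 35% of their change in bond order. As to where the saddle point lies between the two sides, the blind forecast that the transition state would be central does not hold: the transition state is early.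

A word on the flow of electrons between the two molecules: partner A has given up 0.09 e of charge at the transition state.

That leaves the height of the climb. For all energies, the level is B3LYP-D3(BJ)/def2-TZVP//B3LYP-D3(BJ)/def2-SVP in the gas phase and the energies are given in electronic energy with zero-point energy, unless something else is named; a barrier is counted from the separated molecules. The cost of reaching the saddle point can be split by molecule: the 20.1 kcal/mol of electronic energy to distort partner A, the 13.0 kcal/mol of electronic energy to distort partner B and the electronic interaction energy of -23.1 kcal/mol between them add up to the barrier of 10.0 kcal/mol in electronic energy above the separated molecules at B3LYP-D3(BJ)/def2-SVP in the gas phase. The ring closure itself has a reaction energy of -29.8 kcal/mol in electronic energy with zero-point energy between the separate, relaxed molecules of the two sides at B3LYP-D3(BJ)/def2-TZVP//B3LYP-D3(BJ)/def2-SVP in the gas phase. The choice of method matters for the height, and the spread is wide: the barrier in electronic energy with zero-point energy above the separated molecules in the gas phase, always with the saddle point and the minima on both sides as optimised at B3LYP-D3(BJ)/def2-SVP, comes to 12.0 kcal/mol at B3LYP-D3(BJ)/def2-SVP, 14.1 kcal/mol at M06-2X/6-31G(d), 10.3 kcal/mol at PBE0-D3(BJ)/def2-SVP, 19.6 kcal/mol at ωB97X-D/6-311+G(d,p) and 18.2 kcal/mol at B3LYP-D3(BJ)/def2-TZVP. Against the last of these values, the blind forecast of 23.0 kcal/mol for the barrier in electronic energy with zero-point energy above the separated molecules at B3LYP-D3(BJ)/def2-TZVP//B3LYP-D3(BJ)/def2-SVP in the gas phase was 4.8 kcal/mol too high. For steps of this kind the more reliable ωB97M-V/def2-TZVP puts the reaction energy about 10 kcal/mol lower than B3LYP-D3(BJ)/def2-TZVP does, which would make it about -40 kcal/mol with zero-point energy for this step.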